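In `COc1ccc(/[N:5]=[C:1](\C)[N:9]=[N+:2]=[N-:8])cc1>>COc1ccc(-[n:5]2[c:1](C)[n:9][n:2][n:8]2)cc1`, the one bond that has to be made is N5-N8, and the drawn structures show nothing that has to be broken outright. N5-C1 and N9-N2, double bonds in the open structure, drop to single bonds, and C1-N9 rises to a double bond. N8, the terminal nitrogen of the azide group, finds its new partner in N5, the nitrogen that carries the methoxyphenyl ring. The methyl group stays on C1, and the methoxyphenyl ring stays on N5. The product contains a five-membered ring made up of four nitrogen atoms and one carbon atom. The step drawn here, read from left to right, is an azide-tetrazole ring closure.

Two questions are open. How high does the saddle point between these two structures lie, and how much does that height depend on the kind of energy in which it is quoted? And where does the path end, relative to its start? Any answer has to say what is being counted. Barriers are counted from the minimum at the reactant end of the path; unless something else is named they are given in electronic energy, in the gas phase, at ωB97M-V/def2-TZVP//B3LYP-D3(BJ)/def2-SVP. For the ring closure the calculation finds a 14.4 kcal/mol barrier in electronic energy above the minimum at the reactant end of the path at ωB97M-V/def2-TZVP//B3LYP-D3(BJ)/def2-SVP in the gas phase.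

The vibrations of the molecule enter next, through the zero-point energy. With them the step has a 13.9 kcal/mol barrier in electronic energy with zero-point energy above the minimum at the reactant end of the path at ωB97M-V/def2-TZVP//B3LYP-D3(BJ)/def2-SVP in the gas phase. Going from electronic energy to electronic energy with zero-point energy at B3LYP-D3(BJ)/def2-SVP in the gas phase moves the barrier, counted from the minimum at the reactant end of the path, by 0.5 kcal/mol, which counts as about the same. Enthalpy is the next kind of energy. At this stage the step has a 13.4 kcal/mol barrier in enthalpy above the minimum at the reactant end of the path at ωB97M-V/def2-TZVP//B3LYP-D3(BJ)/def2-SVP in the gas phase. Free energy comes after it, taken at the start with every low mode treated as a harmonic vibration. That treatment brings a 14.6 kcal/mol barrier in free energy (harmonic, 1 atm) above the minimum at the reactant end of the path at ωB97M-V/def2-TZVP//B3LYP-D3(BJ)/def2-SVP in the gas phase. Going from electronic energy to free energy (harmonic, 1 atm) at B3LYP-D3(BJ)/def2-SVP in the gas phase moves the barrier, counted from the minimum at the reactant end of the path, by 0.1 kcal/mol, which counts as about the same. The low modes can also be handled by the scheme of Grimme. The step then shows a 14.4 kcal/mol barrier in free energy (low modes after Grimme, 1 atm) above the minimum at the reactant end of the path at ωB97M-V/def2-TZVP//B3LYP-D3(BJ)/def2-SVP in the gas phase.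

The standard state of a free energy names the reference condition of a species: a fixed pressure for a gas, a fixed concentration for a dissolved species. With the harmonic modes, the change of reference brings a 14.6 kcal/mol barrier in free energy (harmonic, 1 M) above the minimum at the reactant end of the path at ωB97M-V/def2-TZVP//B3LYP-D3(BJ)/def2-SVP in the gas phase. With the modes after Grimme, the same change brings a 14.4 kcal/mol barrier in free energy (low modes after Grimme, 1 M) above the minimum at the reactant end of the path at ωB97M-V/def2-TZVP//B3LYP-D3(BJ)/def2-SVP in the gas phase.

What remains is the end of the path, the ring-closed structure `COc1ccc(-n2nnnc2C)cc1`. Two figures describe where the step leads. One of them is a reaction energy in electronic energy between the minima at the two ends of the path at B3LYP-D3(BJ)/def2-SVP in the gas phase that comes to -13.1 kcal/mol. The other is a reaction energy in electronic energy between the minima at the two ends of the path at ωB97M-V/def2-TZVP//B3LYP-D3(BJ)/def2-SVP in the gas phase that comes to -19.5 kcal/mol.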